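Start at the reactant end, with two separate molecules and every bond still as drawn. One is the ylide `C/[N+:3]([CH2-:8])=[CH:5]\C#N`. Its nitrogen N3 carries a formal positive charge, a methyl group and two carbon arms: the methylene carbon C8, drawn with the negative charge, and C5, which bears the cyano group. The other is vinyl acetate, `CC(=O)O[CH:1]=[CH2:7]`, in which C1 holds the acetoxy group and C7 is the plain methylene end of the double bond.

The product is `CC(=O)O[C@@H:1]1[CH2:8][N:3](C)[C@H:5](C#N)[CH2:7]1`, a five-membered ring made of one nitrogen and four carbons. Reading the labels across the arrow shows what has to happen. C5-C7 forms and C8-C1 forms, so the cyano-bearing carbon joins the unsubstituted alkene end and the ylide methylene joins the acetoxy-bearing carbon. C7-C1 drops to a single bond, and so does N3-C5. The shape of the transition state followed here is endo.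

That leaves several things open for somebody who wants to picture the reaction. Is there a stop on the way between the two molecules and the ring? Where on the path does the top of the hill lie? How high is it? And how do the two new carbon-carbon bonds stand against each other at the top?

Two conventions are needed beforehand. On bonding, by bond order is meant the Wiberg bond order in the IAO basis. On energies, unless something else is named, an energy here is an electronic energy at B3LYP-D3(BJ)/def2-SVP in the gas phase, and a barrier is counted from the complex of the two partners.

On the question of a stop along the way, the path runs in one stage.

Now walk the path. Near its start the things to watch are the two gaps between the partners, C5 to C7 and C8 to C1, and the energy that goes with them. In the calculation, 2% into the stretch of the path in which the bonds change, the electronic energy at B3LYP-D3(BJ)/def2-SVP in the gas phase stands at 1.9 kcal/mol above the complex of the two partners; C5-C7 is 2.77 Å long (bond order 0.08), C8-C1 is 2.70 Å long (0.08).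

The next thing to look for is the summit. According to the computed path, the transition state lies at 36% of the stretch of the path in which the bonds change. There, 36% into the stretch of the path in which the bonds change, the electronic energy at B3LYP-D3(BJ)/def2-SVP in the gas phase stands at 5.8 kcal/mol above the complex of the two partners; C5-C7 is 2.45 Å long (bond order 0.26), C8-C1 is 2.30 Å long (0.31). Comparing the two new bonds, at the transition state, C8-C1 and C5-C7 are about equally far along. As for its character, judged by how far the bond changes have come, the transition state is early.

Beyond the summit, keep watching the same two distances and their bond orders, and note the energy as well. At the next stop on the way to the ring, 48% into the stretch of the path in which the bonds change, the electronic energy at B3LYP-D3(BJ)/def2-SVP in the gas phase stands at 3.9 kcal/mol above the complex of the two partners; C5-C7 is 2.33 Å long (bond order 0.41), C8-C1 is 2.14 Å long (0.49).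

Each new bond also has a midpoint of its own on this path. For the bond at the cyano-bearing carbon, C5-C7 is half changed at 55% of the stretch of the path in which the bonds change. For the bond at the acetoxy-bearing carbon, C8-C1 is half changed at 49% of that stretch.

At the product end the ring atoms are all in place, and the question is what lengths the two new bonds have reached and where the energy stands. The computed path shows that 99% into the stretch of the path in which the bonds change, the electronic energy at B3LYP-D3(BJ)/def2-SVP in the gas phase stands at 37.0 kcal/mol below the complex of the two partners; C5-C7 is 1.78 Å long (bond order 0.88), C8-C1 is 1.59 Å long (0.95).

What remains is the height of the hill as a single figure. The geometry's own level yields a 5.8 kcal/mol barrier in electronic energy above the complex of the two partners at B3LYP-D3(BJ)/def2-SVP in the gas phase. A second energy evaluation on the same structures returns a 7.2 kcal/mol barrier in electronic energy above the complex of the two partners at ωB97M-V/def2-TZVP//B3LYP-D3(BJ)/def2-SVP in the gas phase.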